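Start with the drawing: `FC(F)[C:4]#[N+:2][S-:8].C1CC[C:7](=[O:6])C1>>FC(F)[C:4]1=[N:2][S:8][C:7]2(CCCC2)[O:6]1`. Partner A is `FC(F)[C:4]#[N+:2][S-:8]`, which bears N2, C4 and S8, and partner B is `[O:6]=[C:7]1CCCC1`, which bears O6 and C7. A difluoromethyl group sits on C4, and N2 stands between C4 and S8, with N2 bearing the formal positive charge and S8 the formal negative one. Partner B is a ketone in a five-membered ring. C7, its carbonyl carbon, carries two ring methylene groups.

As drawn, from left to right, this step is a 1,3-dipolar cycloaddition of a nitrile sulfide to a carbonyl group.

Two bonds form, C4-O6 and S8-C7, and a ring closes through C4, N2, S8, C7 and O6. O6-C7 drops to a single bond. C4-N2 is drawn triple on the left and double on the right.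

Does the path pass through an intermediate? Along the path the bonds change in one stage. What, then, has to be known about the saddle point? Its geometry comes before anything else, and the optimised structure has lengths of 1.86 Å for C4-O6 and 2.73 Å for S8-C7 at the transition state.

Which of the two new bonds has come further? A measure is needed for that. Charges are IAO charges and bond orders are Wiberg bond orders in the IAO basis, at B3LYP-D3(BJ)/def2-SVP. C4-O6 stands at 35% of its change in bond order at the transition state, and S8-C7 stands at 32% of its change in bond order. At the transition state, C4-O6 and S8-C7 are about equally far along. And the two bonds drawn as multiple? The saddle point carries C4-N2 with a bond order of 2.19 at the transition state and O6-C7 with a bond order of 1.52. Where between reactant and product does it lie? The saddle point is early.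

Now the energies. The level is PBE0-D3(BJ)/def2-TZVP//B3LYP-D3(BJ)/def2-SVP in the gas phase and the energies are given in electronic energy, unless something else is named; a barrier is counted from the complex of the two partners. Which pairing of frontier orbitals lies closer? The gap from the HOMO of partner B to the LUMO of partner A at B3LYP-D3(BJ)/def2-SVP, 5.1 eV, is smaller than the gap from the HOMO of partner A to the LUMO of partner B at B3LYP-D3(BJ)/def2-SVP, 6.1 eV. What does it cost to bend each partner into shape? The electronic distortion energy of partner A at B3LYP-D3(BJ)/def2-SVP in the gas phase, 20.1 kcal/mol, is larger than that of partner B, 6.8 kcal/mol.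

How high is the climb? The calculation gives a barrier of 14.3 kcal/mol in electronic energy above the complex of the two partners at PBE0-D3(BJ)/def2-TZVP//B3LYP-D3(BJ)/def2-SVP in the gas phase. And where does the step end? It closes with a reaction energy in electronic energy between the minima at the two ends of the path at PBE0-D3(BJ)/def2-TZVP//B3LYP-D3(BJ)/def2-SVP in the gas phase that comes to -31.1 kcal/mol.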